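In `C/[N:6]=[C:4](\C)[O:9][C:1](=O)c1ccoc1>>C[N:6]([C:4](C)=[O:9])[C:1](=O)c1ccoc1`, the bond N6-C1 has to form and the bond O9-C1 has to break. The step drawn here, read from left to right, is a Mumm rearrangement. C1 is the carbonyl carbon that carries the furan ring; on the left it is attached to O9, on the right to N6. C4-N6 drops to a single bond, and C4-O9 rises to a double bond. The right-hand structure has N6 bonded to C1, to C4 and to a methyl group.

How high is the saddle point that links the two structures? From where is that height counted, and what becomes of the number when the level of theory or the surrounding medium is changed?

One molecule stands on the left of the reaction, with no second partner to separate from it. What follows is electronic energy at ωB97M-V/def2-TZVP on geometries from B3LYP-D3(BJ)/def2-SVP in the gas phase wherever nothing else is named, with each barrier counted from the reactant at its lowest located minimum. For the saddle point of this step, the calculation gives a barrier of 23.0 kcal/mol in electronic energy above the reactant at its lowest located minimum at ωB97M-V/def2-TZVP//B3LYP-D3(BJ)/def2-SVP in the gas phase. The minimum at the reactant end of the path is a starting point of its own. Taken from there, the same saddle point has a barrier of 23.0 kcal/mol in electronic energy above the minimum at the reactant end of the path at ωB97M-V/def2-TZVP//B3LYP-D3(BJ)/def2-SVP in the gas phase.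

Now the level of theory. The geometries stay as they are, and only the energy evaluated on them is exchanged. The barrier in electronic energy above the reactant at its lowest located minimum in the gas phase, always with the saddle point and the minima on both sides as optimised at B3LYP-D3(BJ)/def2-SVP, comes to 21.7 kcal/mol at B3LYP-D3(BJ)/def2-SVP, 22.0 kcal/mol at B3LYP-D3(BJ)/6-31G(d), 25.9 kcal/mol at M06-2X/def2-TZVP, 23.0 kcal/mol at ωB97X-D/def2-SVP and 23.0 kcal/mol at ωB97M-V/def2-TZVP. How far does each level stand from the one that produced the geometries? Set against B3LYP-D3(BJ)/def2-SVP, B3LYP-D3(BJ)/6-31G(d)//B3LYP-D3(BJ)/def2-SVP moves the barrier, counted from the reactant at its lowest located minimum, by 0.3 kcal/mol, which counts as about the same, both in electronic energy in the gas phase. Next, set against B3LYP-D3(BJ)/def2-SVP, ωB97X-D/def2-SVP//B3LYP-D3(BJ)/def2-SVP raises the barrier, counted from the reactant at its lowest located minimum, by 1.3 kcal/mol, both in electronic energy in the gas phase. For the remaining level, set against B3LYP-D3(BJ)/def2-SVP, M06-2X/def2-TZVP//B3LYP-D3(BJ)/def2-SVP raises the barrier, counted from the reactant at its lowest located minimum, by 4.2 kcal/mol, both in electronic energy in the gas phase.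

What does a continuum around the molecule do to the same saddle point? Going from the gas phase to a conductor-like polarizable continuum model of toluene at B3LYP-D3(BJ)/def2-SVP, in electronic energy, moves the barrier, counted from the reactant at its lowest located minimum, by 0.7 kcal/mol, which counts as about the same. With the second model of that solvent, going from the gas phase to the SMD (solvation model based on density) continuum model of toluene at B3LYP-D3(BJ)/def2-SVP, in electronic energy, lowers the barrier, counted from the reactant at its lowest located minimum, by 1.8 kcal/mol. For the other solvent, going from the gas phase to a conductor-like polarizable continuum model of acetonitrile at B3LYP-D3(BJ)/def2-SVP, in electronic energy, lowers the barrier, counted from the reactant at its lowest located minimum, by 1.5 kcal/mol. With its second model, going from the gas phase to the SMD (solvation model based on density) continuum model of acetonitrile at B3LYP-D3(BJ)/def2-SVP, in electronic energy, lowers the barrier, counted from the reactant at its lowest located minimum, by 2.0 kcal/mol.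

Last comes the energy of the right-hand structure against the left-hand one. The step shows a reaction energy in electronic energy between the minima at the two ends of the path at B3LYP-D3(BJ)/def2-SVP in the gas phase that comes to -13.9 kcal/mol. The step also has a reaction energy in electronic energy between the minima at the two ends of the path at ωB97M-V/def2-TZVP//B3LYP-D3(BJ)/def2-SVP in the gas phase that comes to -11.4 kcal/mol.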